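Let us start with what the forecaster has on the board and what it lacks. It has the two drawn molecules, the product, the list of bonds that change and the question. It has no energy, no geometry, no bond order. To fix names: partner A is `COC(=O)[C:6](C#N)=[N+:9]=[N-:2]`, which bears N2, C6 and N9, and partner B is `[CH2:8]=[CH:1][Se]C`, which bears C1 and C8. In partner A the carbon C6 bears an ester group and a cyano group and is joined to N9, which in turn is joined to the terminal N2. In partner B the carbon C1 bears the methylselanyl group and C8 is the methylene end. In the product C6-C8 is a new bond and N2-C1 is a new bond, and the ring that closes has five members as drawn.

From there the forecaster reasoned that the ester and cyano groups would pull electron density away from the diazo unit, so that C6 should be the accepting end, which is probably a mistake, since the accepting end of such a diazo compound is usually the terminal nitrogen, here N2. It reasoned that the selenium lone pairs would push density into the alkene, so that C8 should be the nucleophilic end. One interaction, from C8 into C6, was expected to carry the reaction. The forecaster concluded that the carbon-carbon contact should therefore tighten while the nitrogen-carbon contact would stay much longer at the saddle point. With both partners thought to be well paired electronically and open at the reacting carbons, it expected an easy climb from the complex. The forecaster inferred that so good a pairing should place the saddle point early, with both forming bonds expected to be long against their final lengths.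

Now we go to the optimised saddle point, where the reacting atoms form a ring of five atoms. We take the carbon-carbon contact, and the structure has C6-C8 measuring 2.18 Å at the transition state. The forecast of 2.22 Å for C6-C8 came out 0.04 Å too long, which counts as a hit. Next we look across the ring at the nitrogen end, where we find N2-C1 measuring 2.12 Å. For this contact, the forecast of 2.80 Å for N2-C1 came out 0.68 Å too long.

How far have the bonds come? One convention before we answer: charges are IAO charges and bond orders are Wiberg bond orders in the IAO basis, at B3LYP-D3(BJ)/def2-SVP. In those terms, the bond order of C6-C8 at the transition state, 0.38, and that of N2-C1, 0.39, are about the same. As a fraction of the whole change, the two forming bonds have made 39% of their change in bond order on average at the transition state. The vibration that carries the system over the top appears as a single imaginary frequency of 469i cm-1. Concerning the place of the saddle point on the path, the blind forecast that the transition state would be early holds: the saddle point is early.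

What remains is the height. We need a convention here too: what follows is electronic energy at ωB97M-V/def2-TZVP on geometries from B3LYP-D3(BJ)/def2-SVP in the gas phase wherever nothing else is named, with each barrier counted from the complex of the two partners. It helps to take the climb apart at the level of the geometry, where the 29.4 kcal/mol of electronic energy to distort partner A, the 8.7 kcal/mol of electronic energy to distort partner B and the electronic interaction energy of -21.4 kcal/mol between them add up to the barrier of 16.7 kcal/mol in electronic energy above the separated molecules at B3LYP-D3(BJ)/def2-SVP in the gas phase. Between the two partners, the electronic distortion energy of partner A at B3LYP-D3(BJ)/def2-SVP in the gas phase, 29.4 kcal/mol, is larger than that of partner B, 8.7 kcal/mol. From the complex, the calculation arrives at a 28.3 kcal/mol barrier in electronic energy above the complex of the two partners at ωB97M-V/def2-TZVP//B3LYP-D3(BJ)/def2-SVP in the gas phase. The blind forecast of 11.0 kcal/mol for the barrier in electronic energy above the complex of the two partners at ωB97M-V/def2-TZVP//B3LYP-D3(BJ)/def2-SVP in the gas phase came out 17.3 kcal/mol too low.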